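How do I walk through this reaction in my head, bond by bond, when all I have is the drawing?

Take the bonds to be made and broken, and read them straight off the reaction: `C[N+:7](=[CH2:4])[N-:9]C(=O)C(F)(F)F.CS[C:5]#[C:1]C>>CS[C:5]1=[C:1](C)[CH2:4][N:7](C)[N:9]1C(=O)C(F)(F)F`. Two bonds form, C4-C1 and N9-C5. Alongside them, C4-N7 drops to a single bond, and C1-C5 drops from a triple to a double bond.

Now take your time and meet the atoms one at a time. In `C[N+:7](=[CH2:4])[N-:9]C(=O)C(F)(F)F`, C4 is a methylene end joined by a double bond to N7, which carries a positive formal charge and a methyl group. N7 is also bonded to N9, which carries the negative formal charge and the carbonyl group with its trifluoromethyl group. C4 and N9 are the outer atoms of that chain. In `CS[C:5]#[C:1]C`, C1 and C5 are the two ends of the triple bond: C1 bears a methyl group and C5 bears the methylthio group. C4 is joined to C1 and N9 to C5, so a ring closes. Count round the ring in the product `CSC1=C(C)CN(C)N1C(=O)C(F)(F)F` and you reach five atoms.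

The step drawn here, read from left to right, is a 1,3-dipolar cycloaddition of an azomethine imine to an alkyne.

Two conventions come in now that we turn to the path. For the energies, the level is B3LYP-D3(BJ)/def2-SVP in the gas phase, the energies are given in electronic energy and a barrier is counted from the complex of the two partners, unless something else is named. For the bonds, the bond orders are of Wiberg's kind, in the IAO basis.

Where does the transition state lie? The transition state comes at 21% of the stretch of the path in which the bonds change. Watch C4-C1 and N9-C5 at that place. 21% into the stretch of the path in which the bonds change, the electronic energy at B3LYP-D3(BJ)/def2-SVP in the gas phase stands at 13.2 kcal/mol above the complex of the two partners; C4-C1 is 2.00 Å long (bond order 0.43), N9-C5 is 2.90 Å long (0.10).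

For the height of this step, the calculation has a 13.2 kcal/mol barrier above the complex of the two partners, in electronic energy at B3LYP-D3(BJ)/def2-SVP in the gas phase. Beside it stands a 17.4 kcal/mol barrier above the complex of the two partners, in electronic energy at ωB97M-V/def2-TZVP//B3LYP-D3(BJ)/def2-SVP in the gas phase.

The path has a single stage. Do C4-C1 and N9-C5 change together or one after the other? Along the path C4-C1 changes before N9-C5. At what place on the way does each of them stand midway through its change? C4-C1 reaches half of its change at 24% of the stretch of the path in which the bonds change, and N9-C5 reaches half of its change at 71% of that stretch. How much of their change in bond order have the two forming bonds made at the transition state? At the transition state the two forming bonds stand, on average, at 26% of their change in bond order; under 40% counts as early and over 60% as late, so it is early; the per cent of the stretch measures something else, the place on the way.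

Now go to the other side of the path and look at N9 and C5, the pair that closes the ring. 98% into the stretch of the path in which the bonds change, the electronic energy at B3LYP-D3(BJ)/def2-SVP in the gas phase stands at 28.5 kcal/mol below the complex of the two partners; C4-C1 is 1.51 Å long (bond order 0.99), N9-C5 is 1.59 Å long (0.90). The path goes on beyond the point at 98% of that stretch: the energy there is still 17.4 kcal/mol above the minimum at the product end of the path. The step has a reaction energy of -45.9 kcal/mol between the minima at the two ends of the path, in electronic energy at B3LYP-D3(BJ)/def2-SVP in the gas phase.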